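In `[SH-:2].C[S+:4](C)[CH2:6]C1CC1>>C1CC1[CH2:6][SH:2].C[S:4]C`, the carbon C6 is a methylene group with two neighbours besides its hydrogens: a cyclopropane ring on one side and the sulfur S4 on the other. S4 carries two methyl groups and a formal positive charge. S2, in the other partner, carries one hydrogen and a formal negative charge. Comparing the two sides, S2-C6 forms and C6-S4 breaks. S4 ends as a neutral sulfide with its two methyl groups, and S2 ends in a thiol.

The step drawn here, read from left to right, is a bimolecular nucleophilic substitution at an onium salt by an anion.

How hard should that exchange be? The forecaster reasoned that the neutral sulfide should be an excellent leaving group from the positive S4. It reasoned that the primary carbon C6 should give the anion open access from the far side. It thought that the bent bonds of the cyclopropane ring should ease the saddle point a little. The forecaster judged the soft anion well matched to carbon, and it expected the opposite charges to help the approach even in a polar continuum. It expected a low barrier above the separated ions.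

And how far down should the products lie? The forecaster reasoned that an anion and a cation would give two neutral molecules. It expected the surrounding medium to take back a share of the gain from that neutralisation, but it still expected a clearly exothermic step.

Now for the height of the saddle point. Unless the sentence names something else, read every energy as electronic energy at ωB97M-V/def2-TZVP on geometries from B3LYP-D3(BJ)/ma-def2-SVP (with p functions on hydrogen) in a conductor-like polarizable continuum model of acetonitrile and every barrier as measured from the separated molecules; the geometries were optimised in that medium too. The calculation finds a barrier of 17.8 kcal/mol at ωB97M-V/def2-TZVP//B3LYP-D3(BJ)/ma-def2-SVP (with p functions on hydrogen) in a conductor-like polarizable continuum model of acetonitrile, in electronic energy, above the separated molecules. The blind forecast of 9.0 kcal/mol for the barrier in electronic energy above the separated molecules at ωB97M-V/def2-TZVP//B3LYP-D3(BJ)/ma-def2-SVP (with p functions on hydrogen) in a conductor-like polarizable continuum model of acetonitrile proved 8.8 kcal/mol too low.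

Where does that count begin? The two partners also form a complex on the reactant side, a minimum of its own at the end of the path. Moving the zero there gives the same saddle point a barrier of 24.1 kcal/mol at ωB97M-V/def2-TZVP//B3LYP-D3(BJ)/ma-def2-SVP (with p functions on hydrogen) in a conductor-like polarizable continuum model of acetonitrile, in electronic energy, above the complex of the two partners. Counted from the complex of the two partners the barrier in electronic energy at B3LYP-D3(BJ)/ma-def2-SVP (with p functions on hydrogen) in a conductor-like polarizable continuum model of acetonitrile is 4.9 kcal/mol higher than counted from the separated molecules. Keep basis-set superposition in mind: with a double-zeta basis, partners that sit close use each other's basis functions, so the complex and the saddle point both come out a few kcal/mol too low relative to the separated molecules.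

What happens when the geometries stay and only the method for the energy changes? On the geometries optimised at B3LYP-D3(BJ)/ma-def2-SVP (with p functions on hydrogen), the saddle point's and those of the minima on both sides, the barrier in electronic energy above the separated molecules in a conductor-like polarizable continuum model of acetonitrile comes to 12.6 kcal/mol at B3LYP-D3(BJ)/ma-def2-SVP (with p functions on hydrogen), 17.1 kcal/mol at M06-2X/def2-TZVP, 15.5 kcal/mol at PBE0-D3(BJ)/def2-TZVP and 17.8 kcal/mol at ωB97M-V/def2-TZVP.

Where does the step lead? The two sides show a reaction energy of -21.4 kcal/mol at ωB97M-V/def2-TZVP//B3LYP-D3(BJ)/ma-def2-SVP (with p functions on hydrogen) in a conductor-like polarizable continuum model of acetonitrile, in electronic energy, between the separate, relaxed molecules of the two sides. The blind forecast of -33.0 kcal/mol for the reaction energy in electronic energy between the separate, relaxed molecules of the two sides at ωB97M-V/def2-TZVP//B3LYP-D3(BJ)/ma-def2-SVP (with p functions on hydrogen) in a conductor-like polarizable continuum model of acetonitrile proved 11.6 kcal/mol too low. The path has a reaction energy of -17.6 kcal/mol at ωB97M-V/def2-TZVP//B3LYP-D3(BJ)/ma-def2-SVP (with p functions on hydrogen) in a conductor-like polarizable continuum model of acetonitrile, in electronic energy, between the minima at the two ends of the path. The same path also shows a reaction energy of -15.8 kcal/mol at B3LYP-D3(BJ)/ma-def2-SVP (with p functions on hydrogen) in a conductor-like polarizable continuum model of acetonitrile, in electronic energy, between the minima at the two ends of the path.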